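Which bonds change, and between which labelled atoms, in the step `FC(F)(F)[C:9]1=[C:4](C(F)(F)F)[C@:6]2(c3ccco3)O[C@H:8]1[CH:2]=[CH:7]2>>FC(F)(F)[C:9]#[C:4]C(F)(F)F.c1coc(-[c:6]2o[cH:8][cH:2][cH:7]2)c1`?

The step drawn here, read from left to right, is a retro-Diels-Alder loss of an alkyne from a 7-oxanorbornadiene to a furan.

C6 carries the furyl group, joined through the ring carbon next to the furan oxygen, and C8 carries one hydrogen. C4 and C9 each carry a trifluoromethyl group, and C2 and C7 each carry one hydrogen. C4 is bonded to the furyl-bearing carbon C6, and C9 is bonded to the hydrogen-bearing carbon C8, so the two bridgeheads differ as drawn.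

In the reactant `FC(F)(F)[C:9]1=[C:4](C(F)(F)F)[C@@:6]2(c3ccco3)[CH:7]=[CH:2][C@@H:8]1O2`, three bridges link C6 and C8: one oxygen atom, the pair C4 and C9 joined by a drawn double bond, and the pair C7 and C2 joined by a drawn double bond. The six carbons C6, C4, C9, C8, C2 and C7 make up a six-membered ring, and the oxygen bridge divides the molecule into two five-membered rings as well. C6 has four bonds to heavy atoms: to the oxygen, C4, C7 and the furyl group.

Two bonds break: C6-C4 breaks and C8-C9 breaks. No bond forms between atoms that were unbonded. C4-C9 rises to a triple bond. C6-C7 rises to a double bond, C2-C8 rises to a double bond, and C7-C2 drops to a single bond. Both carbon-oxygen bonds of the bridge stay in place.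

The pair C4 and C9 leaves as `FC(F)(F)C#CC(F)(F)F`, with a trifluoromethyl group at each end of the new triple bond. The oxygen, C6, C7, C2 and C8 now form a new furan ring in `c1coc(-[c:6]2[cH:7][cH:2][cH:8]o2)c1`, where C6 bears the original furyl group and C8 bears its hydrogen.

B3LYP-D3(BJ)/def2-SVP, gas phase, for energies, geometries and harmonic frequencies alike; in this class one molecule passes through the saddle point, and both barriers count from the reactant at its lowest located minimum.

The energy that vibrations keep at absolute zero, the zero-point energy, differs between starting point and saddle point: that difference is added.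

A correction of -2.0 kcal/mol leads from 27.8 kcal/mol in electronic energy to 25.8 kcal/mol with zero-point energy.

Four in five of 196 counted reactions of the class show a correction from -3.4 kcal/mol to -2.3 kcal/mol, median -2.9 kcal/mol.

Taking 2.9 kcal/mol off the electronic barrier of each of these reactions gave the one with zero-point energy to within 0.6 kcal/mol in at least four cases in five: the margin to keep.

27.8 kcal/mol less 2.9 kcal/mol leaves 24.9 kcal/mol; computed: 25.8 kcal/mol; the gap, 0.9 kcal/mol, lies outside the margin. On the same geometries the more reliable ωB97M-V/def2-TZVP gives this step an electronic barrier of 35.5 kcal/mol.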